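What has happened to the ring by the time this step reaches its saddle point? The step as drawn: `Fc1cccc([C@@H:7]2[CH:2]=[CH:3][O:1]2)c1>>Fc1cccc(/[CH:7]=[CH:2]/[CH:3]=[O:1])c1`. The step drawn here, read from left to right, is a four-electron ring opening of a 2H-oxete.

Left side first. O1, C3, C2 and C7 make up a four-membered ring, with a double bond between C2 and C3. C7 is the ring's saturated carbon; it carries one hydrogen and a phenyl ring with fluorine meta to the point of attachment. On the right side the ring is gone, and an open chain runs from the aryl group through C7, C2 and C3 to a terminal carbonyl oxygen, O1.

Counting the changes: O1-C7 breaks. O1-C3 rises to a double bond. C2-C7 rises to a double bond. C3-C2 drops to a single bond. No bond forms between atoms that were unbonded; one bond goes, and the other three only change order.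

Open questions, then. How stretched is O1-C7 at the saddle point? Have the other three bonds moved with it? Which end of the breaking bond picks up electrons? How high is the climb, and where does the step finish?

By bond order is meant the Wiberg bond order in the IAO basis, by charge the IAO charge, at B3LYP-D3(BJ)/def2-SVP. Start with the bond that breaks. The calculation has O1-C7 measuring 1.47 Å at the reactant end of the path and O1-C7 measuring 1.97 Å at the transition state. The saddle point carries an O1-C7 bond order of 0.51, and O1-C7 has covered 48% of the way to its product bond order.

Now the other three. The two bonds that end as double bonds show an O1-C3 bond order of 1.35 and a C2-C7 bond order of 1.18. The one that ends as a single bond shows a C3-C2 bond order of 1.55.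

Where between reactant and product does that put the saddle point? This is a central transition state. Does the path pause anywhere on the way? The path runs in one stage.

On the electrons, the two atoms of the breaking bond start with a charge of -0.37 e on O1 at the reactant end of the path and a charge of 0.11 e on C7. Next come a charge of -0.43 e on O1 at the transition state and a charge of 0.08 e on C7.

Now the height. Unless something else is named, an energy here is a free energy (harmonic, 1 M) at ωB97M-V/def2-TZVP on geometries from B3LYP-D3(BJ)/def2-SVP in the gas phase, and a barrier is counted from the reactant at its lowest located minimum. On the geometries optimised at B3LYP-D3(BJ)/def2-SVP, the saddle point's and those of the minima on both sides, the barrier in free energy (harmonic, 1 M) above the reactant at its lowest located minimum in the gas phase comes to 16.5 kcal/mol at B3LYP-D3(BJ)/def2-SVP, 15.5 kcal/mol at B3LYP/6-31G(d), 14.3 kcal/mol at B3LYP-D3(BJ)/def2-TZVP, 20.2 kcal/mol at ωB97X-D/def2-TZVP and 20.8 kcal/mol at ωB97M-V/def2-TZVP.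

What does a continuum medium do to that climb? Going from the gas phase to a conductor-like polarizable continuum model of acetonitrile at B3LYP-D3(BJ)/def2-SVP, in electronic energy, lowers the barrier, counted from the reactant at its lowest located minimum, by 1.5 kcal/mol. Going from the gas phase to a conductor-like polarizable continuum model of toluene at B3LYP-D3(BJ)/def2-SVP, in electronic energy, moves the barrier, counted from the reactant at its lowest located minimum, by 0.8 kcal/mol, which counts as about the same.

And where does the step finish? For the whole step, the calculation gives a -28.6 kcal/mol reaction energy in free energy (harmonic, 1 M) between the separate, relaxed molecules of the two sides at ωB97M-V/def2-TZVP//B3LYP-D3(BJ)/def2-SVP in the gas phase.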